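`C=[CH:2]OC(=O)O.O=[C:3]=[O:6]`

A ring of four reacting atoms, C2, C3, O6 and H2, stands at the saddle point of the step `C=[CH:2]OC(=O)O.O=[C:3]=[O:6]>>C=[C:2](OC(=O)O)[C:3](=O)[OH:6]`. The steps of one class all share one pattern of changing bonds between the same elements; in this step a carbon-carbon bond forms, a hydrogen-oxygen bond forms, a carbon-hydrogen bond breaks and a carbon-oxygen double bond becomes a single bond; the members are steps that start from two molecules, taken from a public data set and computed anew. For the class it counts which bonds change and which of them share an atom, nothing else in the molecules; no member has more than 10 non-hydrogen atoms. One reactant, `C=[CH:2]OC(=O)O`, is vinyl hydrogen carbonate, the monoester of carbonic acid with a vinyl group on one oxygen. The reacting carbon C2 is the inner carbon of that vinyl group: it is doubly bonded to a terminal methylene carbon, singly bonded to the ester oxygen, and it carries H2. The ester oxygen leads on to a carbonyl carbon that bears a hydroxyl group. The other reactant, `O=[C:3]=[O:6]`, is carbon dioxide, in which C3 stands between O6 and a second oxygen atom, with a double bond to each. The bond C3-C2 forms between the central carbon of carbon dioxide and the vinyl carbon that carries the ester oxygen. The C2-H2 bond breaks, and H2 ends on O6 in the new O6-H2 bond. C3-O6 drops to a single bond. The product `C=[C:2](OC(=O)O)[C:3](=O)[OH:6]` has a new carboxylic acid group on C2: C3 bears the hydroxyl oxygen O6, which now carries the former H2, and C2 bears C3 where it bore H2. Both barriers count from the separated molecules, at B3LYP-D3(BJ)/def2-SVP, with geometries and harmonic frequencies of that level, as ideal gases at 298.15 K and 1 atm each; in this class two molecules meet at the saddle point. Zero-point energy, thermal enthalpy and entropy all change on the way up; the first two changes, and minus the temperature times the third, make the electronic barrier a free energy of activation. For this step the calculation gives 75.1 kcal/mol in electronic energy and 81.9 kcal/mol in free energy: its correction is +6.8 kcal/mol. The entropy term alone comes to +9.9 kcal/mol: at the saddle point two molecules move as one unit, and free motion has turned into vibration. Among 86 steps of this class the correction runs from +7.4 kcal/mol to +10.7 kcal/mol in four cases of five, with +9.3 kcal/mol as its median; the step told here lies under that range. To estimate a further step of this class, add 9.3 kcal/mol to its electronic barrier and expect to be within 1.9 kcal/mol, as for at least four in five counted steps. For this step the sum is 84.4 kcal/mol, the computed barrier 81.9 kcal/mol: a gap of 2.5 kcal/mol, outside the margin.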